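`C/[N+:2]([CH2-:3])=[CH:5]/[C:8](C)=[O:6].N#CC[CH:7]=[CH2:10]`

Let us put the two bonds to be made on the board, C5-C10 and C3-C7, in the reaction as drawn: `C/[N+:2]([CH2-:3])=[CH:5]/[C:8](C)=[O:6].N#CC[CH:7]=[CH2:10]>>C[N:2]1[CH2:3][C@@H:7](CC#N)[CH2:10][C@@H:5]1[C:8](C)=[O:6]`. As drawn, from left to right, this step is a 1,3-dipolar cycloaddition of an azomethine ylide to an alkene.

We begin by reading the ylide atom by atom. N2 carries a methyl group and the positive formal charge. C3 is a methylene end with the negative formal charge. C5 is joined to N2 by the drawn double bond, and it bears one hydrogen and the acetyl group, whose carbonyl carbon is C8 and whose oxygen is O6.

Now the alkene. C10 is its terminal methylene carbon, and C7 bears one hydrogen and the cyanomethyl group. Nothing has to be broken outright in this drawing; C10-C7 drops to a single bond, as does N2-C5 in the ylide. The cyano group is written the same way on both sides, and every heavy atom on the left stands again on the right.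

C3 ends up joined to C7, the carbon with the cyanomethyl group, and C5 ends up joined to C10, the bare methylene carbon. The product `C[C:8](=[O:6])[C@H:5]1[CH2:10][C@H:7](CC#N)[CH2:3][N:2]1C` holds a five-membered ring. Walking round it, we pass N2, C3, C7, C10 and C5. The product is drawn with formal charges on neither N2 nor C3, and both C5 and C7 are drawn with a defined configuration. The transition state we follow is endo, with the acetyl carbonyl group s-cis to the N2-C5 double bond.

What is open? How high does the saddle point stand above the complex of the two partners? Where does it lie in the stretch of the path in which the bonds change? And do C5-C10 and C3-C7 change together, or one after the other?

We need two conventions on the board. For the energies, barriers are counted from the complex of the two partners; unless something else is named they are given in electronic energy, in the gas phase, at B3LYP-D3(BJ)/def2-SVP. For the bonds, bond orders are Wiberg bond orders in the IAO basis.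

We walk the path from the reactant end. Our eyes stay on the two carbon pairs, C5 with C10 and C3 with C7, and we find that at 3% of the stretch of the path in which the bonds change the electronic energy at B3LYP-D3(BJ)/def2-SVP in the gas phase is 5.5 kcal/mol above the complex of the two partners, with C5-C10 at 2.85 Å (bond order 0.05), C3-C7 at 2.86 Å (0.06).

Next we look for the top of the climb. Where does the transition state sit? The transition state lies at 44% of the stretch of the path in which the bonds change. At that transition state we find that at 44% of the stretch of the path in which the bonds change the electronic energy at B3LYP-D3(BJ)/def2-SVP in the gas phase is 12.5 kcal/mol above the complex of the two partners, with C5-C10 at 2.43 Å (bond order 0.28), C3-C7 at 2.24 Å (0.36).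

At 44% of that stretch the path is not yet at its end: the energy there lies 50.4 kcal/mol above the minimum at the product end of the path. For the whole step the calculation gives a reaction energy in electronic energy between the minima at the two ends of the path at B3LYP-D3(BJ)/def2-SVP in the gas phase that comes to -37.9 kcal/mol.

How high, then, is the saddle point on our path? The step has a barrier of 12.5 kcal/mol in electronic energy above the complex of the two partners at B3LYP-D3(BJ)/def2-SVP in the gas phase. Beside it stands a barrier of 14.4 kcal/mol in electronic energy above the complex of the two partners at ωB97M-V/def2-TZVP//B3LYP-D3(BJ)/def2-SVP in the gas phase.

Now back to the two new bonds on the board: do they change together, or one after the other? C5-C10 reaches half of its change at 61% of the stretch of the path in which the bonds change, and C3-C7 reaches half of its change at 51% of that stretch. In the calculation, along the path the bonds change in one stage.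

One question remains for us at the saddle point: how far have the bond changes come there? Judged by how far the bond changes have come, the transition state is early. With the geometries unchanged, a better level, ωB97M-V/def2-TZVP, gives this step a reaction energy of -46.1 kcal/mol.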